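The reactant end of the path holds the left-hand structure of `O=[N+]([O-])c1ccc(-c2ccc[n:2][c:1]2[N:9]=[N+:7]=[N-:4])cc1>>O=[N+]([O-])c1ccc(-c2ccc[n:2]3[n:4][n:7][n:9][c:1]23)cc1`. The step drawn here, read from left to right, is an azide-tetrazole ring closure. The left-hand molecule is a pyridine ring with two substituents on neighbouring carbons. One is a phenyl ring that carries a nitro group in the para position. The other is an azide group, a chain of three nitrogens. Atom C1 bears this chain and is also bonded to the ring nitrogen N2. The chain runs from N9, attached to C1, through N7, with a formal positive charge, to the terminal N4, with a formal negative charge. The right-hand molecule keeps the pyridine ring and the nitrophenyl group, and it has gained a five-membered ring of four nitrogens and one carbon, fused to the six-membered ring. Going round this new ring, the atoms run N2, N4, N7, N9, C1 and back to N2. As drawn, N2-N4 is the one bond that forms, and none breaks. All three nitrogens of the azide group end up in the new ring, along with C1 and N2. Throughout, bond orders are Wiberg bond orders in the IAO basis. In these terms, the order of C1-N9 goes up and the order of N7-N4 goes down. What remains open is the course of these changes along the path and the energy they take. For the numbers that come, energies are given in electronic energy at B3LYP-D3(BJ)/def2-SVP in the gas phase, unless something else is named, and a barrier is counted from the minimum at the reactant end of the path. How many stages does the path have? The path has a single stage. Where does the transition state lie? The transition state lies at 45% of the stretch of the path in which the bonds change, and judged by how far the bond changes have come, the transition state is early. The atoms to look at on the climb are N2 and N4, the pair of the new bond. 49% into the stretch of the path in which the bonds change, the electronic energy at B3LYP-D3(BJ)/def2-SVP in the gas phase stands at 19.5 kcal/mol above the minimum at the reactant end of the path; N2-N4 is 1.96 Å long (bond order 0.47). How high is the barrier of this step? The climb comes out as a 19.5 kcal/mol barrier in electronic energy above the minimum at the reactant end of the path at B3LYP-D3(BJ)/def2-SVP in the gas phase, beside a 19.7 kcal/mol barrier in electronic energy above the minimum at the reactant end of the path at ωB97M-V/def2-TZVP//B3LYP-D3(BJ)/def2-SVP in the gas phase. Where on the path does the change in N2-N4 reach its midpoint? N2-N4 is half changed at 60% of the stretch of the path in which the bonds change. On the far side of the barrier, the bond to read is still N2-N4. 97% into the stretch of the path in which the bonds change, the electronic energy at B3LYP-D3(BJ)/def2-SVP in the gas phase stands at 3.7 kcal/mol above the minimum at the reactant end of the path; N2-N4 is 1.44 Å long (bond order 1.09). The point at 97% of that stretch is not the path's end: its energy stands 4.4 kcal/mol above the minimum at the product end of the path. The step as a whole has a -0.7 kcal/mol reaction energy in electronic energy between the minima at the two ends of the path at B3LYP-D3(BJ)/def2-SVP in the gas phase.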